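Which groups sit at the reacting atoms of `CCOC(=O)[N-:1]/[N+:7](C)=[N:4]/C.C[CH:9]=[CH2:8]>>CCOC(=O)[N:1]1[N:7](C)[N:4](C)[CH2:8][C@@H:9]1C`?

As drawn, from left to right, this step is a 1,3-dipolar cycloaddition of an azimine to an alkene.

On the azimine, N1 carries an ethoxycarbonyl group and the formal negative charge. N7, the middle atom, carries a methyl group and the formal positive charge. N4, at the other end, carries a methyl group and a double bond to N7. On the alkene, C9 carries a methyl group and one hydrogen, and C8 is the methylene end.

Which atoms become bonded? The methylene end C8 meets N4, and N4-C8 forms. The methyl-bearing C9 meets N1, the nitrogen with the ethoxycarbonyl group, and N1-C9 forms.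

What happens to the drawn double bonds? N4-N7 drops to a single bond, and C8-C9 drops to a single bond.

What does the product look like as drawn? It has a ring of five atoms and no formal charge, and C9 is a stereocentre.

As its zero a barrier has the separated molecules; every barrier here is an electronic energy at B3LYP-D3(BJ)/def2-SVP; the geometries are those optimised in the gas phase, and a solvent model enters by single-point energies on them.

This step's barrier stands at 8.3 kcal/mol in a conductor-like polarizable continuum model of acetonitrile and at 7.8 kcal/mol in the SMD (solvation model based on density) continuum model of acetonitrile: a change of -0.5 kcal/mol.

Taking the 224 counted steps of the class together, the shift of the barrier has -0.7 kcal/mol as its median and -1.2 kcal/mol to -0.3 kcal/mol as the span of eight in ten; this step is one of the counted; it lies within that span.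

With a further step of the class in view, take 0.7 kcal/mol off the value in the conductor-like model of acetonitrile, and the result estimates that step's barrier in the SMD model of acetonitrile, the margin being 0.5 kcal/mol, the span's greatest distance from the median; the margin takes up the spread of the shift: how near a continuum model comes to a real solvent is another matter; at 0.5 kcal/mol the margin is over half of the median's 0.7 kcal/mol: the rule says which way the barrier shifts rather than how far.

Worked through for this step, 8.3 kcal/mol less 0.7 kcal/mol equals 7.6 kcal/mol, while the SMD model of acetonitrile gives 7.8 kcal/mol, so that 0.2 kcal/mol lies between the two, inside the margin; the barrier in the conductor-like model of acetonitrile, left as it is, lies 0.5 kcal/mol from the value computed in the SMD model of acetonitrile.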